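`C[c:5]1[n:8][n:3][cH:4][n:2][n:7]1.[CH:9]#[CH:10]>>C[C@@:5]12[N:8]=[N:3][C@@H:4]([N:2]=[N:7]1)[CH:10]=[CH:9]2`

`C[c:5]1[n:8][n:3][cH:4][n:2][n:7]1.C1CC1[C:10]#[CH:9]>>C[C@@:5]12[N:8]=[N:3][C@@H:4]([N:2]=[N:7]1)[C:10](C1CC1)=[CH:9]2`

The two reactions drawn here belong to one class: read from left to right, each is a Diels-Alder reaction of an azine with an alkyne.

Both members use the same azine, a methyl tetrazine: one six-membered ring of four nitrogens and two carbons, with a methyl group on one carbon and a hydrogen on the other. Walk round the ring from the methyl-bearing carbon C5 and you meet N8, N3, C4, N2 and N7, which puts C4, the carbon with the hydrogen, straight across from C5. The alkyne partner has its triple bond between C9 and C10. In the hydrogen member it is plain acetylene, with a hydrogen on each carbon. In the cyclopropyl member it is cyclopropylacetylene, with a hydrogen on C9 and the cyclopropyl group on C10. That group is the one change, and it sits directly on C10, an atom that gains a new bond.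

In both members two new bonds form, C5-C9 and C4-C10, and as drawn no bond breaks. Inside the ring, C5-N7, C5-N8, N2-C4 and N3-C4 each drop to a single bond, while N7-N2 and N8-N3 each rise to a double bond. C9-C10 goes from a triple bond to a double bond. Each product is a cage with C4 and C5 as bridgeheads, joined by the double bonds N7-N2, N8-N3 and C9-C10. The methyl group stays on C5. In the cyclopropyl member's product, the cyclopropyl group stands on C10, the alkene carbon bonded to C4.

Every barrier below is an electronic energy at B3LYP-D3(BJ)/def2-SVP; the energies in both media rest on the geometries optimised in the gas phase; either member's barrier starts from the separated molecules; at 1.0 kcal/mol or less a gap counts as too close to call.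

The barriers in the gas phase are 14.2 kcal/mol for the hydrogen member and 13.0 kcal/mol for the cyclopropyl member; between the two lies a gap of 1.2 kcal/mol, the cyclopropyl member being the lower.

In a conductor-like polarizable continuum model of toluene the barrier is 14.2 kcal/mol for the hydrogen member and 13.2 kcal/mol for the cyclopropyl member: the two lie 1.0 kcal/mol apart, too close to call.

The change from the gas phase to the conductor-like model of toluene moves the hydrogen member's barrier by 0.0 kcal/mol and the cyclopropyl member's by +0.2 kcal/mol: the gap (the cyclopropyl member's barrier less the hydrogen member's) goes from -1.2 kcal/mol to -1.0 kcal/mol and so moves by 0.2 kcal/mol.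

Across 150 counted pairs of 119 reactions in this class, a barrier's move has a median size of 0.2 kcal/mol, a gap's move one of 0.2 kcal/mol, and eight of ten gaps move by no more than 0.5 kcal/mol; taken over the 74 pairs whose gap is called in the gas phase: the same order in the conductor-like model of toluene in 60, the other order in none, too close to call in 14; this pair is one of those counted.

For a further pair of this class, the estimate of the gap in the conductor-like model of toluene is the gap in the gas phase, to within 0.5 kcal/mol in eight cases of ten; the barriers themselves move no further in this class: 0.2 kcal/mol in the median against 0.2 kcal/mol; these numbers leave aside how near the continuum model comes to the truth.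

For this pair the gap's move is 0.2 kcal/mol: within the 0.5 kcal/mol that covers eight cases of ten; and the order that is called in the gas phase cannot be called in the conductor-like model of toluene.

How often such an estimate holds was counted on some computed cases of the class; for further cases it may hold less often.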